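`N=[C:1]=[CH:4][CH:8]=[CH2:9].N=[CH2:3]`

The ring to draw: at the saddle point the reacting atoms form a ring of six, C1, C3, H3, C9, C8 and C4, and the step they belong to is `N=[C:1]=[CH:4][CH:8]=[CH2:9].N=[CH2:3]>>[H]\N=[CH:3]/[C:1](=N/[H])/[CH:4]=[CH:8]\[CH3:9]`. On the left stands `[CH2:9]=[CH:8][CH:4]=[C:1]=N`, a chain with C9 at its methylene end and C1 doubly bonded to both C4 and nitrogen. Beside it stands `[CH2:3]=N`, whose C3 carries H3. Reading the two sides against each other: C3-H3 breaks and C9-H3 forms, so H3 moves from C3 to C9. C1-C3 forms as well, the new carbon-carbon bond. That makes two bonds forming and one breaking. Along the chain, C1-C4 drops to a single bond, C4-C8 rises to a double bond, and C9-C8 drops to a single bond. In `[H]\N=[CH:3]/[C:1](/[CH:4]=[CH:8]\[CH3:9])=N/[H]`, C9 is a methyl carbon, and C1 and C3 each keep a double bond to nitrogen.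

The saddle point and the minima on both sides were optimised at B3LYP-D3(BJ)/def2-SVP in the gas phase, and every other level here is a single point on those geometries. Open questions for my notes: how high is the barrier at the geometry's own level, what do the other levels give, and how large is each shift? Convention for what comes next: unless something else is named, an energy here is an electronic energy at B3LYP-D3(BJ)/def2-SVP in the gas phase, and a barrier is counted from the separated molecules. The step starts from a 33.2 kcal/mol barrier in electronic energy above the separated molecules at B3LYP-D3(BJ)/def2-SVP in the gas phase.

Next come the three single points. The opening one keeps the basis set of the geometry's own level and leaves out the dispersion term. That calculation arrives at a 39.2 kcal/mol barrier in electronic energy above the separated molecules at B3LYP/def2-SVP//B3LYP-D3(BJ)/def2-SVP in the gas phase. The second brings a new functional and a new basis set. It yields a 40.3 kcal/mol barrier in electronic energy above the separated molecules at M06-2X/def2-TZVP//B3LYP-D3(BJ)/def2-SVP in the gas phase. The third keeps that new basis set and brings another functional. Here the step carries a 41.0 kcal/mol barrier in electronic energy above the separated molecules at ωB97M-V/def2-TZVP//B3LYP-D3(BJ)/def2-SVP in the gas phase.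

Now the shifts, in the same order, beginning with the dispersion term alone. At B3LYP-D3(BJ)/def2-SVP, in electronic energy, the D3(BJ) dispersion term lowers the barrier, counted from the separated molecules, by 6.0 kcal/mol. Then the second single point goes against the geometry's own level. In electronic energy in the gas phase, the change from B3LYP-D3(BJ)/def2-SVP to M06-2X/def2-TZVP//B3LYP-D3(BJ)/def2-SVP raises the barrier, counted from the separated molecules, by 7.1 kcal/mol. The third single point remains for the same comparison. In electronic energy in the gas phase, the change from B3LYP-D3(BJ)/def2-SVP to ωB97M-V/def2-TZVP//B3LYP-D3(BJ)/def2-SVP raises the barrier, counted from the separated molecules, by 7.8 kcal/mol.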